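How high is the barrier for this step? Start with the drawing: `[Rh+2:1]<-1<-2<-3<-4(<-[n:5]5c(-c6[cH:6]cc(cn6)C)ccc6c5C(C=C(OC)C6=O)=O)([O:2]C(C)=[O:4])<-[cH]5[cH]1[cH-]4[cH]2[cH]53>>[Rh+2:1]1<-2<-3<-4<-5(<-[O:2]=C(C)[OH:4])(<-[n:5]6c(ccc7C(C(OC)=CC(=O)c67)=O)-c6[c:6]1cc(C)cn6)<-[cH]1[cH]5[cH]2[cH-]4[cH]31` The step is a carbon-hydrogen cleavage at rhodium in which a bound carboxylate takes the hydrogen. As drawn, Rh1-C6 and H6-O4 form, and C6-H6 breaks. Both energies and geometries were taken from a neural network potential, OrbMol v2. Now look at what sits on the metal. In the starting complex Rh1 holds cyclopentadienyl and acetate. The acetate reaches Rh1 through O2 alone, with O4 left free, and the quinoline ring nitrogen N5 sits on Rh1 as well. C6 carries H6 on a methylated pyridine ring, and that ring is bonded to the quinoline ring beside N5. The drawing leaves it out, but at the start C6 is in contact with Rh1. The complex is a singly charged cation, computed without a counterion.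

The forecaster saw the structures, the kind of step and a remark on the starting form, and no number. It took the metal for a fairly electrophilic cationic rhodium centre, uncrowded by ring substituents, and it saw O4 poised to take H6. With the chelate already open and the carbon-hydrogen bond already at the metal, it reasoned that little beyond the proton shift remained to be paid. It judged that the electron-poor pyridine ring acidified H6, but it weighed this against the weak donor power of the quinone-fused quinoline and the strain from the carbonyl beside N5 as the metallacycle closed, and it settled on a modest barrier. For the overall energy, it set the strong metal-aryl bond and the new chelate against the loss of the anionic acetate donor, and it judged the step slightly exothermic. At the saddle point it pictured a proton shuttle, with the bond from C6 to Rh1 almost formed, C6-H6 substantially stretched and the hydrogen somewhat nearer O4 than C6.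

Now turn to the calculation and follow the numbers along the path. OrbMol v2 approximates ωB97M-V/def2-TZVPD, and a small network taught at this level on like steps corrected its electronic energies. Zero-point energy is left out of the electronic energies, while a hydrogen moves in this step. Gas-phase electronic energy is meant, measured from the starting form. The calculation places a saddle point 6.4 kcal/mol above the start. The path was traced from one initial conformer. The barrier is counted from the form with one free carboxylate arm, not from the chelate. The forecast of 9.0 kcal/mol for the barrier ended up 2.6 kcal/mol too high.

Next comes the overall energy. Counted from the start, the final form is 15.0 kcal/mol lower. The final form then faces a barrier that comes to 21.4 kcal/mol for the way back. On end minus start the forecaster offered -3.0 kcal/mol, which is 12.0 kcal/mol too high.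

Finally, take the atoms in turn. At the saddle point Rh1-O2 is 2.07 Å; it is 2.02 Å before the step and 2.14 Å after the step. At the transition state the angle N5-Rh1-C6 is 78°, after the step 80°. The angle O2-Rh1-C6 is 101° at the transition state. The angle C6-H6-O4 measures 165° at the saddle point. At the transition state H6-O4 is 1.40 Å, after the step 0.98 Å. Rh1-C6 moves from 2.54 Å through 2.21 Å at the saddle to 2.01 Å. On Rh1-C6 at the saddle point the forecaster named 2.19 Å, which is 0.02 Å too short. C6-H6 goes from 1.08 Å before the step to 1.27 Å at the saddle point. On C6-H6 at the saddle point the forecaster gave 1.36 Å, which is 0.09 Å too long. Its guess that the hydrogen would be nearer O4 than C6 at the saddle point did not hold.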